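Which bonds change in this step, and what barrier does the calculation give for it? On the left of `CC(C)[C:6]1=[CH:8][CH:9]=[CH:2][C@H:7]1[B:3](C)C>>CC(C)[C:6]1=[CH:7][C@H:2]([B:3](C)C)[CH:9]=[CH:8]1`, a five-membered carbon ring carries two substituents: a boron atom, B3, bearing two methyl groups, on C7, and an isopropyl group on the neighbouring ring atom C6. As drawn, from left to right, this step is a [1,5]-sigmatropic shift of a boryl group around a cyclopentadiene ring. C7 is the one saturated ring carbon of the reactant: it bears B3 and a hydrogen, and its two ring neighbours are C6 and C2. C6 bears the isopropyl group and no hydrogen, and it is double-bonded to C8. C8, C9 and C2 each bear one hydrogen. The second ring double bond joins C9 and C2, and a single bond, C9-C8, links the two double bonds. Boron is three-coordinate, with the two methyl groups and C7 as its partners. C2 and C7 are directly bonded, and B3 changes partner between these two adjacent ring atoms. The two methyl groups stay on boron and the isopropyl group stays on C6. At boron, B3-C2 forms and B3-C7 breaks. Around the ring, C7-C6 rises to a double bond and C9-C8 rises to a double bond, while C2-C9 drops to a single bond and C8-C6 drops to a single bond. New in the product is a saturated C2, bearing B3 and a hydrogen, and a C7 that bears one hydrogen and is double-bonded to the isopropyl-bearing C6. The drawn stereocentre, at C7 in the reactant, is at C2 in the product. Electronic energies in the gas phase, barriers from the reactant at its lowest located minimum; both levels on geometries from B3LYP-D3(BJ)/def2-SVP. At B3LYP/def2-SVP this step's barrier is 3.2 kcal/mol, at B3LYP-D3(BJ)/def2-SVP 3.6 kcal/mol: a move by +0.4 kcal/mol. For that change the class's median is +0.1 kcal/mol over 38 steps computed alike; eight of ten lie between -0.9 kcal/mol and +0.8 kcal/mol; this step lies inside that span. A small median move, +0.1 kcal/mol: what counts on a next step of this class computed alike is the allowance, 1.0 kcal/mol around the barrier at B3LYP/def2-SVP with the median added: it held in eight of ten or more of these steps. This step's own sum, 3.3 kcal/mol, misses its barrier at B3LYP-D3(BJ)/def2-SVP by 0.3 kcal/mol: within the allowance; with nothing added the two barriers lie 0.4 kcal/mol apart; this step is itself among the 38 steps counted.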